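`COc1ccc([C:2]2=[CH:7][C@H:4](C)[C:8](=[O:3])[CH2:5]2)cc1`

A para-methoxyphenyl group stands on C2 and a methyl group on C4 in the reactant `COc1ccc([C:2]2=[CH:7][C@H:4](C)[C:8](=[O:3])[CH2:5]2)cc1`. C2 is double-bonded to C7, which bears one hydrogen. C4 bears one hydrogen beside its methyl group and is a stereocentre. C8 is the carbonyl carbon, double-bonded to O3, with C4 on one side and the methylene carbon C5 on the other. C5 closes the five-membered ring by its bond to C2.

Drawn whole, the step is `COc1ccc([C:2]2=[CH:7][C@H:4](C)[C:8](=[O:3])[CH2:5]2)cc1>>COc1ccc([C:2](/[CH:7]=[CH:4]/C)=[CH2:5])cc1.[C-:8]#[O+:3]`.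

The step drawn here, read from left to right, is a cheletropic loss of carbon monoxide from a cyclic ketone to a diene.

Which bonds break? Two do, C4-C8 and C5-C8. These are the two ring bonds of C8, so the ring opens and C8 is left bonded to O3 alone. No hydrogen changes its carbon, and no bond within the para-methoxyphenyl group or the methyl group changes.

What becomes of the carbonyl group? C8-O3 is a double bond in the ketone and is drawn as a triple bond in `[C-:8]#[O+:3]`, with a formal negative charge on C8 and a formal positive charge on O3.

What becomes of the four carbons left behind? They now form the open chain C5, C2, C7, C4. C2-C5 rises to a double bond, C4-C7 rises to a double bond, and C7-C2 drops to a single bond. The diene `[CH2:5]=[C:2](/[CH:7]=[CH:4]/C)c1ccc(OC)cc1` has a terminal methylene group at C5, and the para-methoxyphenyl group stands on the inner carbon C2. Its new C4-C7 double bond is drawn trans, and C4 is no longer a stereocentre.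

Counted from the reactant at its lowest located minimum: electronic energies, gas phase, geometries from B3LYP-D3(BJ)/def2-SVP throughout. At B3LYP/def2-SVP this step's barrier is 53.7 kcal/mol, at B3LYP-D3(BJ)/def2-SVP 53.0 kcal/mol: a move by -0.7 kcal/mol. The 378 steps of its class computed alike show -1.1 kcal/mol in the median for that change, eight of ten between -1.8 kcal/mol and -0.6 kcal/mol: this step lies inside that span. What to allow for on a next step of this class computed alike: 0.7 kcal/mol around the barrier at B3LYP/def2-SVP with the class's median added, as in eight of ten or more of these steps. This step's own sum, 52.6 kcal/mol, misses its barrier at B3LYP-D3(BJ)/def2-SVP by 0.4 kcal/mol: within the allowance.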